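What is the barrier of the step `CCC(=O)[C@@:8]1(CC)[CH2:4][C:2](=O)[O:7]1>>CCC(=O)[C:8](CC)=[O:7].O=[C:2]=[CH2:4]`, and how does its value depend on the way it is counted? C8 carries an ethyl group and a propanoyl group, and it is bonded to C4 and O7. These atoms belong to a four-membered ring of C8, C4, C2 and O7, in which C4 is a methylene group and C2 bears the carbonyl oxygen of the lactone. The bonds C4-C8 and O7-C2 break, C4-C2 rises to a double bond and C8-O7 rises to a double bond. The step drawn here, read from left to right, is a [2+2] cycloreversion of a beta-lactone to a ketene and a carbonyl compound.

The forecaster reasoned that two sigma bonds are traded for two weaker pi bonds and that one of these is the poor pi bond of ketene. It thought that the ethyl group on C8 should stabilise positive charge building there. The forecaster expected the propanoyl group to help by conjugating with the new carbonyl group. It reasoned that opening the four-membered ring should lower the barrier as well. The forecaster concluded that this help should only partly pay for the bonds lost. For the overall energy the forecaster judged that ring opening and conjugation in the diketone should partly offset the cost of making ketene. The forecaster concluded that the fragmentation should still be uphill in electronic energy.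

A barrier is the height of a saddle point over a chosen zero, and the convention must be fixed before any value means something. Here, energies are given in electronic energy at ωB97M-V/def2-TZVP//B3LYP-D3(BJ)/def2-SVP in the gas phase, unless something else is named, and a barrier is counted from the reactant at its lowest located minimum. The calculation arrives at a barrier in electronic energy above the reactant at its lowest located minimum at ωB97M-V/def2-TZVP//B3LYP-D3(BJ)/def2-SVP in the gas phase that comes to 58.2 kcal/mol. The blind forecast of 41.0 kcal/mol for the barrier in electronic energy above the reactant at its lowest located minimum at ωB97M-V/def2-TZVP//B3LYP-D3(BJ)/def2-SVP in the gas phase lies 17.2 kcal/mol under the calculated value.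

The path itself offers a second starting point, the minimum that lies at its reactant end. From that point the calculation reaches a barrier in electronic energy above the minimum at the reactant end of the path at ωB97M-V/def2-TZVP//B3LYP-D3(BJ)/def2-SVP in the gas phase that comes to 58.2 kcal/mol.

The next variable is the level of theory, with the geometries left unchanged. The barrier in electronic energy above the reactant at its lowest located minimum in the gas phase, always with the saddle point and the minima on both sides as optimised at B3LYP-D3(BJ)/def2-SVP, comes to 52.6 kcal/mol at B3LYP-D3(BJ)/def2-SVP, 52.4 kcal/mol at B3LYP/6-31G(d), 59.0 kcal/mol at PBE0-D3(BJ)/def2-SVP, 62.2 kcal/mol at ωB97X-D/def2-SVP and 58.2 kcal/mol at ωB97M-V/def2-TZVP. Each of the other levels can then be set against the level of the geometries. For the smaller basis, in electronic energy in the gas phase, the change from B3LYP-D3(BJ)/def2-SVP to B3LYP/6-31G(d)//B3LYP-D3(BJ)/def2-SVP moves the barrier, counted from the reactant at its lowest located minimum, by 0.2 kcal/mol, which counts as about the same (this shift includes the effect of dropping the dispersion correction). For the hybrid functional, in electronic energy in the gas phase, the change from B3LYP-D3(BJ)/def2-SVP to PBE0-D3(BJ)/def2-SVP//B3LYP-D3(BJ)/def2-SVP raises the barrier, counted from the reactant at its lowest located minimum, by 6.4 kcal/mol. For the range-separated functional, in electronic energy in the gas phase, the change from B3LYP-D3(BJ)/def2-SVP to ωB97X-D/def2-SVP//B3LYP-D3(BJ)/def2-SVP raises the barrier, counted from the reactant at its lowest located minimum, by 9.5 kcal/mol.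

The surrounding medium comes last, with two continuum models for each of two solvents. Going from the gas phase to a conductor-like polarizable continuum model of acetonitrile at B3LYP-D3(BJ)/def2-SVP, in electronic energy, raises the barrier, counted from the reactant at its lowest located minimum, by 2.0 kcal/mol, and going from the gas phase to the SMD (solvation model based on density) continuum model of acetonitrile at B3LYP-D3(BJ)/def2-SVP, in electronic energy, raises the barrier, counted from the reactant at its lowest located minimum, by 2.4 kcal/mol. In the second solvent, going from the gas phase to a conductor-like polarizable continuum model of toluene at B3LYP-D3(BJ)/def2-SVP, in electronic energy, raises the barrier, counted from the reactant at its lowest located minimum, by 1.1 kcal/mol, and going from the gas phase to the SMD (solvation model based on density) continuum model of toluene at B3LYP-D3(BJ)/def2-SVP, in electronic energy, raises the barrier, counted from the reactant at its lowest located minimum, by 1.3 kcal/mol.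

There remains the question of where the step leads. The path ends with a reaction energy of 28.2 kcal/mol in electronic energy between the minima at the two ends of the path at ωB97M-V/def2-TZVP//B3LYP-D3(BJ)/def2-SVP in the gas phase. Beside it stands a reaction energy of 26.1 kcal/mol in electronic energy between the minima at the two ends of the path at B3LYP-D3(BJ)/def2-SVP in the gas phase. Last comes a reaction energy of 30.6 kcal/mol in electronic energy between the separate, relaxed molecules of the two sides at ωB97M-V/def2-TZVP//B3LYP-D3(BJ)/def2-SVP in the gas phase. For the energy of the step, the blind forecast of 12.0 kcal/mol for the reaction energy in electronic energy between the separate, relaxed molecules of the two sides at ωB97M-V/def2-TZVP//B3LYP-D3(BJ)/def2-SVP in the gas phase lies 18.6 kcal/mol under the calculated value.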